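The reactant `[C-:7]#[N+:3][c:8]1ccc(-c2ccc(Br)cc2)cc1` consists of two six-membered rings joined by a single bond, with a bromine atom on one ring and an isocyano group on the other, each para to the link between the rings. In the isocyano group, the ring carbon C8 carries N3, and N3 carries the terminal atom C7. A triple bond is drawn between N3 and C7, with a formal positive charge on N3 and a formal negative charge on C7. In the product `[N:3]#[C:7][c:8]1ccc(-c2ccc(Br)cc2)cc1` the same ring carbon C8 carries C7, N3 is now the terminal atom, and no formal charges are drawn. Read outward from the ring, the reactant's chain runs carbon, nitrogen, carbon; the product's runs carbon, carbon, nitrogen. The two atoms of the group therefore exchange places relative to the ring. The second ring and its bromine atom are drawn identically on both sides, and the atom count is the same, with nothing entering or leaving.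

As drawn, from left to right, this step is a rearrangement of an isocyanide to a nitrile.

One bond forms, C8-C7, and one breaks, C8-N3. Both changes fall on the ring carbon C8, and a triple bond within the group is drawn on both sides of the arrow.

The drawings leave several matters open. Does the path pass through an intermediate, or does it run as a single passage? Where on the stretch of bond change does the transition state stand, and how high is it? How much energy remains to be released at the last point examined, and what separates the two ends of the path?

Answering these calls for bond orders and energies. The charges are IAO charges and the bond orders are of Wiberg's kind, in the IAO basis. What follows is electronic energy at B3LYP-D3(BJ)/def2-SVP in the gas phase wherever nothing else is named, with each barrier counted from the minimum at the reactant end of the path.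

As for intermediates, the path runs in one stage.

What there is to look at in the molecule is the ring carbon C8 and its distances to the two atoms of the group. At 51% of the stretch of the path in which the bonds change the electronic energy at B3LYP-D3(BJ)/def2-SVP in the gas phase is 40.2 kcal/mol above the minimum at the reactant end of the path, with C8-C7 at 1.73 Å (bond order 0.52), C8-N3 at 1.64 Å (0.63).

The next thing to locate is the highest point of the path. In the calculation, the transition state comes at 63% of the stretch of the path in which the bonds change. The climb to it comes out as a barrier of 42.0 kcal/mol in electronic energy above the minimum at the reactant end of the path at B3LYP-D3(BJ)/def2-SVP in the gas phase, beside a barrier of 37.2 kcal/mol in electronic energy above the minimum at the reactant end of the path at ωB97M-V/def2-TZVP//B3LYP-D3(BJ)/def2-SVP in the gas phase. What kind of transition state is this, then? Judged by how far the bond changes have come, the transition state is late.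

The same two distances from C8 are the things to watch in the closing part of the stretch. At 98% of the stretch of the path in which the bonds change the electronic energy at B3LYP-D3(BJ)/def2-SVP in the gas phase is 21.9 kcal/mol above the minimum at the reactant end of the path, with C8-C7 at 1.48 Å (bond order 1.00), C8-N3 at 2.21 Å (0.05). At 98% of that stretch the path is not yet at its end: the energy there lies 41.2 kcal/mol above the minimum at the product end of the path. The calculation gives a reaction energy in electronic energy between the minima at the two ends of the path at B3LYP-D3(BJ)/def2-SVP in the gas phase that comes to -19.3 kcal/mol.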